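Drawn with labels on the reacting atoms, the step is `C[C:9]#[N+:1][N-:8]/[C:3](C)=[N:4]/C(F)(F)F>>C[c:9]1[n:1][n:8][c:3](C)[n:4]1C(F)(F)F`. The step drawn here, read from left to right, is a ring closure of an N-imidoyl nitrile imine to a 4H-1,2,4-triazole. A methyl group sits on C9 and another on C3, and the trifluoromethyl group sits on N4. The reactant is an open chain of five atoms, C9, N1, N8, C3 and N4, and it carries formal charges: plus on N1, minus on N8. C9 is triple-bonded to N1, N8 is singly bonded to C3, and C3 is double-bonded to N4. The new bond C9-N4 joins the two ends of this chain and closes a five-membered ring. In a Kekulé form of the product, C9-N1 drops to a double bond, N8-C3 rises to a double bond, and C3-N4 drops to a single bond. Both formal charges are gone from the neutral product, in which N4 is bonded to three atoms: C9, C3 and the carbon of the trifluoromethyl group. No structure was relaxed in a solvent model: each such model acts on the gas-phase geometries as they are; barriers are heights above the reactant at its lowest located minimum; barriers are told in electronic energy, at B3LYP-D3(BJ)/def2-SVP. This step's barrier stands at 4.9 kcal/mol in the gas phase and at 5.9 kcal/mol in a conductor-like polarizable continuum model of toluene: a change of +1.0 kcal/mol. Taking the 44 counted steps of the class together, the same change of medium shifts the barrier by +0.5 kcal/mol in the median, and by +0.2 kcal/mol to +0.8 kcal/mol in eight of ten; this step, itself counted, lies above that span. When a further step of the class is taken up, the barrier in the conductor-like model of toluene is estimated as the one in the gas phase plus 0.5 kcal/mol; that estimate has a margin of 0.3 kcal/mol, the span's greatest distance from the median; the margin tells how well the one medium's barrier can stand in for the other's, nothing on the continuum model's accuracy; with 0.3 kcal/mol of margin on 0.5 kcal/mol, eight cases of ten share the sign of the shift, while its size runs from +0.2 kcal/mol to +0.8 kcal/mol. This step's barrier by the rule is 4.9 kcal/mol plus 0.5 kcal/mol, which is 5.4 kcal/mol; in the conductor-like model of toluene the calculation finds 5.9 kcal/mol, a distance of 0.5 kcal/mol, outside the margin; the barrier in the gas phase, left as it is, lies 1.0 kcal/mol from the value computed in the conductor-like model of toluene.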